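Looking at the two drawings, the forecaster thought of a cycloaddition in which a three-atom partner would meet a carbon-carbon double bond and close a five-membered ring. Before we retell the rest, let us fix the names: partner A is `[CH2:1]=[N+:7]=[N-:9]`, which bears C1, N7 and N9, and partner B is `[CH2:3]=[C:8](CO)C(=O)OC`, which bears C3 and C8. The labelled reaction on our board is `[CH2:1]=[N+:7]=[N-:9].COC(=O)[C:8](CO)=[CH2:3]>>COC(=O)[C@@:8]1(CO)[CH2:1][N:7]=[N:9][CH2:3]1`. As drawn, two new bonds are needed. C1-C8 forms between the methylene carbon of partner A and the alkene carbon that already carries the ester group and the hydroxymethyl group. N9-C3 forms between the terminal nitrogen and the unsubstituted methylene end of partner B. C8 ends up with four carbon neighbours in the product `COC(=O)C1(CO)CN=NC1`.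

Now the reasoning toward the guesses. The forecaster reasoned that the carbon end of partner A would rather bond to the terminal alkene carbon. It reasoned that the orientation drawn here should therefore cost something extra at C8. The forecaster argued that the ester group should still help the alkene along, and that the small three-atom partner should be reactive. From a weakly bound pair of partners it expected a barrier of middling height. On geometry, the forecaster assumed that the carbon-carbon bond would normally run ahead in additions of this kind. It thought that the substituents on C8 should push C1 back somewhat, so that the gap between the two forming bonds would be reduced. The forecaster judged that the nitrogen-carbon contact would nevertheless stay the longer of the two. With both contacts expected to be stretched, the forecaster concluded that the saddle point should lie early.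

We turn to the calculation and begin with geometry. The reacting atoms form a ring of five atoms at the saddle point, with the ester carbonyl group s-trans to the reacting carbon-carbon double bond, and the vibration that carries us over the saddle has a single imaginary frequency of 427i cm-1. The optimised structure has a C1-C8 distance of 2.26 Å at the transition state. On this carbon-carbon contact, the forecast of 2.30 Å for C1-C8 came out 0.04 Å too long, which counts as a hit. For reference we note a C1-C8 distance of 1.55 Å at the product end of the path. The other contact comes out as an N9-C3 distance of 2.17 Å at the transition state. The forecast of 2.42 Å for N9-C3 came out 0.25 Å too long. The guess that the nitrogen-carbon contact would stay the longer of the two did not hold. This bond ends with an N9-C3 distance of 1.48 Å at the product end of the path.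

How far have the bonds come? One convention is needed here: by bond order is meant the Wiberg bond order in the IAO basis, by charge the IAO charge, at B3LYP-D3(BJ)/def2-SVP. Computed this way, C1-C8 stands at 33% of its change in bond order at the transition state, and N9-C3 stands at 36% of its change in bond order. We also find that N9-C3 and C1-C8 are about equally far along at the transition state, and the structure carries a synchronicity of 0.95 at the transition state. Averaging is done for us: the two forming bonds have made 34% of their change in bond order on average at the transition state. Regarding where the saddle point sits on the path, the blind forecast that the transition state would be early holds: the saddle point is early.

What remains is the energy, so we write the convention on the board: energies are given in electronic energy at ωB97X-D/def2-TZVP//B3LYP-D3(BJ)/def2-SVP in the gas phase, unless something else is named, and a barrier is counted from the complex of the two partners. The way from one minimum to the other has a reaction energy in electronic energy between the minima at the two ends of the path at ωB97X-D/def2-TZVP//B3LYP-D3(BJ)/def2-SVP in the gas phase that comes to -32.1 kcal/mol. A dissection of the climb is also available: the 19.5 kcal/mol of electronic energy to distort partner A, the 7.2 kcal/mol of electronic energy to distort partner B and the electronic interaction energy of -20.6 kcal/mol between them add up to the barrier of 6.1 kcal/mol in electronic energy above the separated molecules at B3LYP-D3(BJ)/def2-SVP in the gas phase. Finally, the calculation finds a barrier of 17.9 kcal/mol in electronic energy above the complex of the two partners at ωB97X-D/def2-TZVP//B3LYP-D3(BJ)/def2-SVP in the gas phase. As to that height, the blind forecast of 15.0 kcal/mol for the barrier in electronic energy above the complex of the two partners at ωB97X-D/def2-TZVP//B3LYP-D3(BJ)/def2-SVP in the gas phase came out 2.9 kcal/mol too low.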